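In `Br[c:4]1o[cH:7][cH:3][cH:8]1` a bromine stands on C4, beside the ring oxygen, and C7 on the other side of that oxygen carries a hydrogen. In `FC(F)[CH:5]=[O:2]` the carbonyl carbon C5 carries a difluoromethyl group and a hydrogen, and O2 is the carbonyl oxygen.

What do the two molecules do to each other? The step as drawn is `Br[c:4]1o[cH:7][cH:3][cH:8]1.FC(F)[CH:5]=[O:2]>>FC(F)[C@@H:5]1[C@@H:7]2O[C@@:4](Br)([CH:8]=[CH:3]2)[O:2]1`. C7-C5 and C4-O2 are the two new bonds. C5-O2 drops to a single bond, and C3-C8 rises to a double bond. The oxygen of the five-membered ring becomes a bridge between C4 and C7. The transition state is exo, and its reacting atoms form a ring of six atoms.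

The step drawn here, read from left to right, is a hetero-Diels-Alder reaction of a diene with a heterodienophile.

How high should the barrier be, judged from the structures alone? The forecaster reasoned that the furan ring must give up its ring stabilisation. It also reasoned that a carbonyl double bond is much stronger than a carbon-carbon double bond, so the exchange of pi bonds for sigma bonds should yield less energy than in an all-carbon cycloaddition. The forecaster thought that the difluoromethyl group would make C5 a better electrophile toward C7 and lower the barrier somewhat. From these points the forecaster inferred one figure for the barrier and one for the reaction energy.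

What does the climb come to? For all that follows, unless the sentence names something else, read every energy as electronic energy at ωB97M-V/def2-TZVP on geometries from B3LYP-D3(BJ)/def2-SVP in the gas phase and every barrier as measured from the separated molecules. The calculation finds a barrier of 17.8 kcal/mol at ωB97M-V/def2-TZVP//B3LYP-D3(BJ)/def2-SVP in the gas phase, in electronic energy, above the separated molecules. The blind forecast of 27.0 kcal/mol for the barrier in electronic energy above the separated molecules at ωB97M-V/def2-TZVP//B3LYP-D3(BJ)/def2-SVP in the gas phase lies 9.2 kcal/mol over the calculated value.

Does that number stay put when the level changes? One set of structures, the saddle point and the minima on both sides as optimised at B3LYP-D3(BJ)/def2-SVP, gives a barrier in electronic energy above the separated molecules in the gas phase of 15.5 kcal/mol at B3LYP-D3(BJ)/def2-SVP, 19.2 kcal/mol at B3LYP-D3(BJ)/def2-TZVP, 17.7 kcal/mol at ωB97X-D/def2-SVP and 17.8 kcal/mol at ωB97M-V/def2-TZVP. Taken from the level of the geometries, from B3LYP-D3(BJ)/def2-SVP to B3LYP-D3(BJ)/def2-TZVP//B3LYP-D3(BJ)/def2-SVP the barrier, counted from the separated molecules, rises by 3.7 kcal/mol; both barriers are in electronic energy in the gas phase. In the second comparison, from B3LYP-D3(BJ)/def2-SVP to ωB97X-D/def2-SVP//B3LYP-D3(BJ)/def2-SVP the barrier, counted from the separated molecules, rises by 2.2 kcal/mol; both barriers are in electronic energy in the gas phase.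

Where does the step lead? The step shows a -6.5 kcal/mol reaction energy at ωB97M-V/def2-TZVP//B3LYP-D3(BJ)/def2-SVP in the gas phase, in electronic energy, between the separate, relaxed molecules of the two sides. The blind forecast of -4.0 kcal/mol for the reaction energy in electronic energy between the separate, relaxed molecules of the two sides at ωB97M-V/def2-TZVP//B3LYP-D3(BJ)/def2-SVP in the gas phase lies 2.5 kcal/mol over the calculated value. The path shows a -2.0 kcal/mol reaction energy at ωB97M-V/def2-TZVP//B3LYP-D3(BJ)/def2-SVP in the gas phase, in electronic energy, between the minima at the two ends of the path. The path also has a 4.6 kcal/mol reaction energy at B3LYP-D3(BJ)/def2-SVP in the gas phase, in electronic energy, between the minima at the two ends of the path.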